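To the forecaster, the first thing to settle was what kind of step this is. I write the step down: `C1C[C@H](C(C)C)[C@@H]2[C@@H]([C@]1([OH:9])CO)C(=O)OCC(C(NC)=O)=C2.n1(C)c[n+:8](cc1)[C:2](C)=O.CC(C)C([O-:1])=O>>C1=C(COC([C@@H]2[C@@](CO)([O:9][C:2](=O)C)CC[C@@H]([C@H]21)C(C)C)=O)C(NC)=O.CC(C)C([OH:1])=O.Cn1c[n:8]cc1`. As drawn, the step is an acyl transfer from an acyl imidazolium ion to an alcohol, with a carboxylate taking the proton. The forecaster was shown the drawings, the bonds that change, the method and the questions, but no number.

I read the drawing myself before going on. O9 is a hydroxyl oxygen on a ring carbon, and it carries H9. That ring carbon also bears a hydroxymethyl group. C2 is the acetyl carbon, bonded to N8 of the methylimidazolium ring. That ring carries the positive charge. O1 is an oxygen of the isobutyrate, which carries the negative charge. O9-C2 forms. H9-O1 forms. C2-N8 breaks. O9-H9 breaks. In the products the acetyl group is bonded to O9, the isobutyrate is a neutral acid, and the methylimidazole is neutral.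

Now I follow the forecaster. The forecaster reasoned that the reactants would lie as a tightly bound ion pair in the gas phase. It thought the carboxylate would be held by the cationic ring. It argued that part of this hold would have to be given up at the saddle point. It expected negative charge to move from the carboxylate towards the forming alkoxide and the acyl oxygen. The forecaster judged the acetyl carbon very reactive and the imidazole a good leaving group. It concluded that both should lower the barrier. The forecaster reasoned that O9 stood on a fully substituted ring carbon. It expected the hydroxymethyl group and the ring-fusion carbon to make the approach to C2 costly. The forecaster concluded with one figure for the barrier.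

Next the forecaster thought about the lengths. The forecaster reasoned that the alcohol could not become a free alkoxide in the gas phase without strong compensation. It expected the proton transfer to be coupled to bond formation. It pictured H9 shifted past the midpoint towards O1. It expected O9-C2 to be much shorter than a contact, and it expected that bond to stay clearly longer than a finished single bond.

I turn to the calculation. Structures and energies stem from OrbMol v2 (a neural network potential). The potential imitates ωB97M-V with def2-TZVPD. A small network taught on like steps at the potential's target DFT level adjusted the electronic energies and left the geometries unchanged. The scale is gas-phase electronic energy, from the minimum on the reactant side; in that minimum the molecules lie together as a single complex.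

I take the energy of the step as drawn. For the overall change I have a reaction energy of -18.3 kcal/mol between the two end minima, where the products stay together as one complex. Now the height. For the climb I write down a barrier of 11.6 kcal/mol. The blind forecast of 15.0 kcal/mol for the barrier came out 3.4 kcal/mol too high. A single conformer and arrangement of the partners was followed, and a lower one may exist.

Now the bonds. Wiberg bond orders are those of GFN2-xTB. I take the breaking bonds in turn. In the reactant I read a C2-N8 distance of 1.45 Å at the path's start. At the saddle point I read a C2-N8 distance of 1.53 Å in the transition state and a bond order of 0.80 for C2-N8. The hydroxyl bond is next. The reactant has O9-H9 at 1.00 Å at the path's start. The saddle point has an O9-H9 length of 1.39 Å at the saddle and a bond order of 0.21 for O9-H9.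

Now the new bond to C2. The saddle point shows a bond order of 0.45 for O9-C2 and an O9-C2 distance of 1.83 Å. The guess of 1.75 Å for O9-C2 ended up 0.08 Å too short. In the product I find an O9-C2 length of 1.35 Å at the path's product end.

The proton's new bond remains. The product has H9-O1 measuring 1.01 Å at the end of the path. At the saddle point I find a bond order of 0.62 for H9-O1 in the transition state and an H9-O1 distance of 1.07 Å in the transition structure. The guess of 1.15 Å for H9-O1 was 0.08 Å too long. Electronic energies contain no zero-point energy, and a hydrogen moves in this step. A hydrogen bond that is not drawn joins the former H9 to N8 at the end. Not drawn is a hydrogen bond at the start and at the saddle point, from a hydroxyl hydrogen of the substrate that stays on its atom to O1. At the end of this path the imidazole has left the carbon; a shallow tetrahedral adduct on the way is not ruled out at the reference level.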